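On `COC(=O)C[N+:6](=[CH2:9])[O-:5]` the reacting atoms are C9 and O5, the two ends of a three-atom chain through N6. C9 carries two hydrogens and no other group. O5 carries the formal negative charge and nothing else. N6 carries the formal positive charge and a methylene that leads on to the methyl ester group.

On `N#Cc1cccc([C:1]#[CH:2])c1` the reacting atoms are the two carbons of the triple bond. C2 is the terminal carbon and bears one hydrogen. C1 bears the benzene ring, and that ring has a cyano group in the meta position.

Which end of the triple bond meets which end of the chain? Two bonds form on each path, and the atoms that join tell the paths apart. One way is drawn `COC(=O)C[N+:6](=[CH2:9])[O-:5].N#Cc1cccc([C:1]#[CH:2])c1>>COC(=O)C[N:6]1[CH2:9][C:1](c2cccc(C#N)c2)=[CH:2][O:5]1`. Here C9-C1 forms and O5-C2 forms, and this is the substituted carbon at carbon path. The other way is drawn `COC(=O)C[N+:6](=[CH2:9])[O-:5].N#Cc1cccc([C:1]#[CH:2])c1>>COC(=O)C[N:6]1[CH2:9][CH:2]=[C:1](c2cccc(C#N)c2)[O:5]1`. Here C9-C2 forms and O5-C1 forms, and this is the substituted carbon at oxygen path. Either way C9-N6 drops to a single bond. Both products hold a ring of five atoms, with C1 and C2 joined by a double bond.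

What would one expect from these structures alone? The forecaster mistook C9 for the nucleophilic end of the chain and O5 for the electrophilic end, though in a nitrone such as this the oxygen is the nucleophilic end and the carbon the electrophilic one. It reasoned that the accepting orbital of the triple bond would be concentrated at C2. The forecaster thought that the ring would cushion a developing positive character on C1 and that O5 would bond there. It reasoned that the aryl group would find more room beside oxygen than beside C9. The forecaster thought that the cyano group would weaken this electronic preference somewhat. The forecaster expected that the substituted carbon at oxygen path would have the lower barrier. The forecaster guessed a size for the gap between the two barriers as well.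

The level is ωB97M-V/def2-TZVP//B3LYP-D3(BJ)/def2-SVP in the gas phase, the energies are given in electronic energy and a barrier is counted from the separated molecules, unless something else is named. On the order of the two barriers, the blind forecast that the substituted carbon at oxygen path would have the lower barrier holds: the barrier in electronic energy above the separated molecules at ωB97M-V/def2-TZVP//B3LYP-D3(BJ)/def2-SVP in the gas phase on the substituted carbon at carbon path, 10.0 kcal/mol, is higher than that on the substituted carbon at oxygen path, 8.4 kcal/mol. The blind forecast of 2.5 kcal/mol for the gap by which the substituted carbon at oxygen path would lie below the other, both barriers taken in electronic energy above the separated molecules at ωB97M-V/def2-TZVP//B3LYP-D3(BJ)/def2-SVP in the gas phase, came out 0.9 kcal/mol too large, which counts as a hit.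

Bond orders are Wiberg bond orders in the IAO basis and charges are IAO charges, at B3LYP-D3(BJ)/def2-SVP. How far have the new bonds come at the two saddle points? At both, the reacting atoms form a ring of five atoms. One optimised structure has lengths of 2.28 Å for C9-C1 and 2.03 Å for O5-C2 at the transition state of the substituted carbon at carbon path. At the transition state of the substituted carbon at carbon path, O5-C2 and C9-C1 are about equally far along. The other optimised structure has lengths of 2.16 Å for C9-C2 and 2.26 Å for O5-C1 at the transition state of the substituted carbon at oxygen path. For the position along the path, the transition state is early in both paths.

Where does that leave the two paths? The substituted carbon at oxygen path is favoured over the substituted carbon at carbon path, of the paths computed. In the calculation, the barrier in electronic energy above the separated molecules at ωB97M-V/def2-TZVP//B3LYP-D3(BJ)/def2-SVP in the gas phase of the substituted carbon at carbon path lies 1.6 kcal/mol above that of the substituted carbon at oxygen path.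

What sets the two saddle points apart in charge? For C9, the charge on C9 at the transition state of the substituted carbon at oxygen path, -0.19 e, and that at the transition state of the substituted carbon at carbon path, -0.19 e, are about the same. For O5, the charge on O5 at the transition state of the substituted carbon at carbon path, -0.41 e, is more positive than that at the transition state of the substituted carbon at oxygen path, -0.44 e. The two carbons of the triple bond come next. One saddle point has C1 with a charge of -0.10 e at the transition state of the substituted carbon at carbon path beside C2 with a charge of -0.13 e. The other has C1 with a charge of 0.00 e at the transition state of the substituted carbon at oxygen path beside C2 with a charge of -0.24 e.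

Beyond the saddle points stand the two rings. The reaction energy in electronic energy between the separate, relaxed molecules of the two sides at ωB97M-V/def2-TZVP//B3LYP-D3(BJ)/def2-SVP in the gas phase on the substituted carbon at carbon path, -54.2 kcal/mol, is higher than that on the substituted carbon at oxygen path, -56.2 kcal/mol.

The same two saddle points carry a second pair of barriers, and the barrier in electronic energy above the separated molecules at B3LYP-D3(BJ)/def2-SVP in the gas phase on the substituted carbon at carbon path, 4.0 kcal/mol, is higher than that on the substituted carbon at oxygen path, 2.0 kcal/mol.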